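The question: which bonds change in the step `C(C)#C[C@]1([CH:1]C1)c1ccc(Oc2ccc(cc2Cl)C(F)(F)F)cc1.[CH:4](=[CH2:2])C(OC)=O>>C1[C@@](C#CC)([C@@H:1]1[CH2:2][CH:4]C(OC)=O)c1ccc(cc1)Oc1ccc(cc1Cl)C(F)(F)F`, and how high is its barrier?

The substrate holds a three-membered carbon ring. C1 belongs to that ring, carries one hydrogen and is the radical carbon. Its neighbours in the ring are a methylene carbon and a quaternary carbon, and the quaternary carbon bears a propynyl group and an aryl group. That aryl ring is linked through an ether oxygen to a second benzene ring, which bears chlorine and a trifluoromethyl group. In the methyl acrylate, C2 is the methylene end of the alkene, and C4 carries the ester group.

The drawn product shows C1-C2 as a new bond, and no bond breaks. C2-C4 drops to a single bond, and C4 then is the radical carbon, directly bonded to the ester group.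

As drawn, the step is an addition of a carbon radical to an alkene that bears an acceptor group.

How far apart are C1 and C2 in the transition structure, and how much has the alkene bond changed there? The computation gives C1-C2 at 2.40 Å at the saddle point, with C2-C4 of length 1.34 Å in the transition structure. Set beside this, the alkene bond has C2-C4 of length 1.32 Å in the path's first minimum. The two bonds in question have C1-C2 measuring 1.52 Å at the path's end and C2-C4 at 1.48 Å at the end of the path.

What does this step cost, and where does it finish in energy? For the numbers that answer this, counting starts at the two partners' complex, in gas-phase free energy (298 K, 1 atm, low modes treated after Grimme). The neural network potential OrbMol v2 yielded both energies and geometries. The climb comes out as a 4.2 kcal/mol barrier. For the whole step, the computation yields a -34.1 kcal/mol reaction energy between the minima at either end. The barrier is counted from one conformer and arrangement of the partners, and a lower one may exist. The potential approximates ωB97M-V/def2-TZVPD.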